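`COC(=O)[C:10]1=[C:6](C(F)(F)F)[N:4](C)[C:2](=[O:7])[C:8]1=O>>COC(=O)[C:10](/[C:6](C(F)(F)F)=[N:4]/C)=[C:8]=O.[C-:2]#[O+:7]`

`COC(=O)[C:10]1=[C:6](Cl)[N:4](C)[C:2](=[O:7])[C:8]1=[O:1]>>COC(=O)[C:10](/[C:6](Cl)=[N:4]/C)=[C:8]=[O:1].[C-:2]#[O+:7]`

The two reactions shown share their class: either one, taken from left to right as drawn, is a loss of carbon monoxide from a pyrrole-2,3-dione to an imidoylketene.

Same in both the trifluoromethyl member and the chloro member: the left-hand side is one molecule built on a five-membered ring. Going round that ring: C10, C6, N4, C2, C8, and back to C10. N4 carries a methyl group, C10 a methyl ester group, and C2 and C8 are both carbonyl carbons. Each right-hand side is two molecules: an open chain and carbon monoxide, the latter made up of C2 and O7.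

Two bonds break in each member: N4-C2 is lost and C2-C8 is lost, and with them the ring is gone. No pair of atoms is bonded on the right-hand side that was unbonded on the left-hand side; the new features are bond orders. C2-O7 is a double bond on the left-hand side and a triple bond on the right-hand side. N4-C6 rises to a double bond, giving the imine part of the chain. C10-C6 drops to a single bond. C8-C10 rises to a double bond, which makes C8 the central carbon of the ketene.

The one changed group sits on C6, on both sides: a trifluoromethyl group in the trifluoromethyl member, a chlorine atom in the chloro member. That puts it directly on an atom whose bonds change, N4-C6 and C10-C6. On the left-hand side, C6 is also next to N4, one end of the broken N4-C2.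

Reaction energies are ranked with their signs, the more negative being the lower, and not ranked at 1.0 kcal/mol or less apart; the reaction energies compared come from the single level B3LYP-D3(BJ)/def2-SVP, for the gas phase; the structures of reactants and products were optimised once, at B3LYP-D3(BJ)/def2-SVP, and their harmonic frequencies come from that level too; right-hand side less left-hand side, taken between the separate, relaxed molecules of the two sides: that is either member's reaction energy; in the free energies the temperature is 298.15 K and each molecule is an ideal gas at 1 atm; where one molecule becomes two, vibration is traded for the free motion of a further molecule, and the entropy so gained puts the reaction energy in free energy below the electronic one.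

The trifluoromethyl member's reaction energy in electronic energy amounts to 35.2 kcal/mol, the chloro member's to 32.0 kcal/mol, so that the chloro member lies 3.2 kcal/mol lower.

The trifluoromethyl member has a reaction energy of 19.2 kcal/mol in free energy, the chloro member one of 15.5 kcal/mol; the two differ by 3.7 kcal/mol, with the chloro member the lower.

Subtracting the trifluoromethyl member's reaction energy from the chloro member's gives the energy of a formal exchange: the chloro member's reaction forwards, the trifluoromethyl member's backwards.

The shifts from electronic energy to free energy are -16.0 kcal/mol (the trifluoromethyl member) and -16.5 kcal/mol (the chloro member); with its sign, the difference is -3.2 kcal/mol before and -3.7 kcal/mol after the change, 0.5 kcal/mol apart.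

The count for this class covers 202 pairs built from 139 reactions: by size, reaction energies shift by 16.5 kcal/mol in the median and differences change by 0.4 kcal/mol; eight in ten differences change by no more than 0.8 kcal/mol; of 150 pairs with a lower member in electronic energy, that member is still the lower in free energy in 144, the other one in none, and the call is too close in 6; this pair was itself counted.

If a further pair from the class is to be judged, no correction is applied: the difference in electronic energy is taken over in free energy, and eight times out of ten that misses by 0.8 kcal/mol or less; in 144 of the 150 ranked pairs the lower member stays the same; single reaction energies are shifted at least twice as much, 16.5 kcal/mol against 0.4 kcal/mol in the median; the counts compare one setting with the other and give no verdict on the harmonic treatment.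

Held against that rule, this pair's difference changes by 0.5 kcal/mol, within the rule's 0.8 kcal/mol; and the chloro member keeps the lower reaction energy from electronic energy to free energy.

How often such an estimate holds was counted on some computed cases of the class; for further cases it may hold less often.

On the same geometries the more reliable ωB97M-V/def2-TZVP gives electronic reaction energies of +24.4 kcal/mol for the trifluoromethyl member and +24.3 kcal/mol for the chloro member. By those values the two reaction energies are too close to rank. In free energy, by the same corrections as above, they become +8.4 kcal/mol for the trifluoromethyl member and +7.8 kcal/mol for the chloro member, so there the two reaction energies are too close to rank.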